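`[H]/N=[C:2](/C)[O:3]C.N[CH:12]=[O:11]>>[H]/N=[C:2](/C)[O:11][CH:12](N)[O:3]C` is the first reaction discussed here, and `C[CH:8](N)[N:14]=[C:1](O)O.[O:7]=[CH2:4]>>C/[C:8](N)=[N:14]\[C:1](O)(O)[CH2:4][OH:7]` is the second reaction.

The first reaction brings formamide, `N[CH:12]=[O:11]`, to `[H]/N=[C:2](/C)[O:3]C`. In the latter compound C2 carries a methyl group, a methoxy group bonded through O3, and a double bond to a nitrogen that bears a hydrogen. Formamide offers a carbonyl group, with C12 double-bonded to O11, and C12 also carries an amino group and a hydrogen. Two bonds form here: O3-C12 and C2-O11. One bond breaks: C2-O3. The bond C12-O11 drops to a single bond. The methoxy group has thus moved from C2 to C12, and O11 now links C2 to C12. At the transition state the reacting atoms C2, O3, C12 and O11 form a ring of four atoms. The end of the drawing holds something that was absent at the start: a carbon, C12, that carries a hydrogen, an amino group and the two oxygens O3 and O11. C2 keeps its methyl group and its double bond to nitrogen, and the methyl group on O3 stays in place. Every hydrogen stays on the atom that carried it at the start: on the methyl carbons, on the two nitrogens and on C12.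

All barriers here stand at ωB97M-V/def2-TZVP on geometries from B3LYP-D3(BJ)/def2-SVP in the gas phase; each barrier is counted from the separated molecules. Zero-point and thermal terms come from a frequency calculation at B3LYP-D3(BJ)/def2-SVP, at 298.15 K. From electronic energy to free energy, the first reaction's barrier in kcal/mol reads 56.4 (electronic energy), 56.2 (zero-point energy added), 55.7 (enthalpy), 68.2 (free energy, harmonic, 1 atm), 66.6 (free energy, low modes after Grimme, 1 M).

The second reaction brings formaldehyde, `[CH2:4]=[O:7]`, to `C[CH:8](N)[N:14]=[C:1](O)O`. In the latter compound C8 carries a methyl group, an amino group and the hydrogen H8, and a single bond joins C8 to N14. N14 is double-bonded to C1, and C1 bears two hydroxyl groups. Formaldehyde offers a carbonyl group, with C4 double-bonded to O7. Two bonds form here, C1-C4 and O7-H8, and one bond breaks, C8-H8. Three bonds change their order as drawn: C1-N14 drops to a single bond, C8-N14 rises to a double bond, and C4-O7 drops to a single bond. The hydrogen H8 has thus passed from C8 to O7. At the transition state the reacting atoms C1, C4, O7, H8, C8 and N14 form a ring of six atoms. The end of the drawing holds a new hydroxymethyl group on C1, built from C4 and O7, beside the two hydroxyl groups that C1 bore from the start. N14 now stands between a single bond to C1 and a double bond to C8. The methyl group and the amino group stay on C8. Of the hydrogens in the drawing, H8 alone moves to a new atom; the others stay on the methyl carbon, the amino nitrogen, the hydroxyl oxygens and C4.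

From electronic energy to free energy, the second reaction's barrier in kcal/mol reads 52.3 (electronic energy), 50.3 (zero-point energy added), 49.8 (enthalpy), 61.6 (free energy, harmonic, 1 atm), 59.6 (free energy, low modes after Grimme, 1 M). At 298.15 K a move of the standard state from 1 atm to 1 M takes 1.9 kcal/mol (RT ln 24.46) off both free-energy barriers: two molecules become one saddle point in each reaction. What is left of the last step once the standard state is set aside, +0.3 in the first reaction and -0.1 kcal/mol in the second, is the low modes' treatment after Grimme.

Each of the two drawings opens the double bond of a carbonyl group, and each builds one new bond on the carbonyl carbon and one on the carbonyl oxygen. The atoms that arrive there are different. In the first reaction the carbonyl carbon receives an oxygen and the carbonyl oxygen receives a carbon. In the second reaction the carbonyl carbon receives a carbon and the carbonyl oxygen receives a hydrogen. The first reaction leaves its carbon-nitrogen double bond where it stood, and it moves a whole methoxy group from one carbon to another. The second reaction shifts its carbon-nitrogen double bond to the other side of the nitrogen, and the group that moves is a single atom. The rings of reacting atoms differ in size too, four atoms against six, and the groups on the reacting carbons are different throughout. With the two drawings side by side, one or more of the bonds that form or break in the second reaction end at a hydrogen atom, in the first reaction none does; both start from two molecules and end as one; the two are paired because their electronic barriers lie within 5.0 kcal/mol, their heavy atoms within three, they share no molecule and are not of one class. The first reaction's barrier is the higher in both: by 4.1 kcal/mol in electronic energy and by 7.0 kcal/mol in free energy (low modes after Grimme, 1 M), a gap wider by 2.9 kcal/mol. Zero-point energy gives +1.8, the step to enthalpy 0.0, the step to free energy +0.7 and the last step +0.4 kcal/mol to the first reaction's barrier less the second's; a plus raises the first reaction's barrier against the second's. No other step moves the gap as far as zero-point energy does; that step leads in 57 of every 100 pairs of this kind (a hydrogen at the changing bonds in one reaction alone; both from two molecules to one) chosen as this one is, computed alike, in which one step leads at all. Zero-point energy shifts the second reaction's barrier by -2.0 and the first reaction's by -0.2 kcal/mol; the lower of the two steps is the second reaction's.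

In the second reaction as drawn, C8-H8 sits on the carbon that also carries the methyl and amino groups, next to N14. As drawn, the first reaction starts with ten bonds to hydrogen, the second with ten. The first reaction has ten modes above 2,500 cm-1 in the two separate molecules and ten at the saddle point; the second has ten and nine; in both the first count equals the number of bonds to hydrogen atoms; the second reaction has one such mode fewer at its saddle point and one bond to hydrogen that breaks, C8-H8; the first reaction has none fewer and none that breaks. Of the two zero-point steps the modes above 2,500 cm-1 give -0.2 in the first reaction and -2.6 kcal/mol in the second, the lower in the second reaction; all other modes together give 0.0 in the first and +0.6 kcal/mol in the second. In this pair, as in 67 of 100 of its kind, the lower zero-point step is that of the reaction with a hydrogen among the atoms whose bonds form or break; here every pair of the kind is counted, whichever step leads, and only the two zero-point steps are compared. The modes above 2,500 cm-1 are the stretches of the bonds to hydrogen; in the second reaction the hydrogen whose bond breaks has no such stretch at the saddle point, and that stretch's zero-point energy comes off the barrier; all other modes together close again 0.6 kcal/mol of the gap of 2.4 kcal/mol that the modes above 2,500 cm-1 put between the two zero-point steps.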